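A: In `C[C@@:7]1([CH:5]=O)[CH:9]=[CH:1][CH:2]=[C:4]1C1CCCC1` the ring has five carbons. C7 is bonded to four carbons and to no hydrogen: it carries a methyl group and a formyl group, whose carbon is C5. One ring neighbour of C7 is C4, which bears a cyclopentyl group; the other is C9, which bears a hydrogen.

B: And on the right of the arrow?

A: There stands `C[C:7]1=[C:4](C2CCCC2)[CH:2]=[CH:1][C@H:9]1[CH:5]=O`, again with five carbons in the ring. C9 bears the formyl group and a hydrogen, C7 bears the methyl group, C4 bears the cyclopentyl group. C1 and C2 each carry one hydrogen on both sides of the arrow.

B: So the formyl group moves from C7 to C9, and C4 stays with its cyclopentyl group. Which bonds does that take?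

A: C5-C9 forms and C5-C7 breaks. C5 keeps its oxygen and its hydrogen. In the ring, C7-C4 rises to a double bond, C1-C2 rises to a double bond, C9-C1 drops to a single bond and C2-C4 drops to a single bond.

A: As drawn, from left to right, this step is a [1,5]-sigmatropic shift of an acyl group around a cyclopentadiene ring.

B: On the left C7 is the stereocentre, on the right C9. Which conventions do we use along the path?

A: For energies, energies are given in electronic energy at B3LYP-D3(BJ)/def2-SVP in the gas phase, unless something else is named, and a barrier is counted from the minimum at the reactant end of the path. For bonds, charges are IAO charges and bond orders are Wiberg bond orders in the IAO basis.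

B: Then the path. Where does the transition state lie?

A: The transition state comes at 42% of the stretch of the path in which the bonds change. Judged by how far the bond changes have come, the transition state is central.

B: Look at C5 there. What do C5-C9 and C5-C7 show?

A: At C5, 42% into the stretch of the path in which the bonds change, the electronic energy at B3LYP-D3(BJ)/def2-SVP in the gas phase stands at 14.4 kcal/mol above the minimum at the reactant end of the path; C5-C9 is 1.83 Å long (bond order 0.48), C5-C7 is 1.84 Å long (0.46).

B: How high is that barrier?

A: The calculation gives a barrier in electronic energy above the minimum at the reactant end of the path at B3LYP-D3(BJ)/def2-SVP in the gas phase that comes to 14.4 kcal/mol. Right beside it stands a barrier in electronic energy above the minimum at the reactant end of the path at ωB97M-V/def2-TZVP//B3LYP-D3(BJ)/def2-SVP in the gas phase that comes to 15.3 kcal/mol.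

B: Do C5-C7 and C5-C9 change one after the other, or in the same motion?

A: Along the path C5-C7 and C5-C9 change together. C5-C7 and C5-C9 are about equally far along at the transition state. As for the profile, the path has a single stage.

B: Past the transition state, where do C5-C9 and C5-C7 stand?

A: For the two bonds at C5, 97% into the stretch of the path in which the bonds change, the electronic energy at B3LYP-D3(BJ)/def2-SVP in the gas phase stands at 2.7 kcal/mol above the minimum at the reactant end of the path; C5-C9 is 1.56 Å long (bond order 0.89), C5-C7 is 2.26 Å long (0.09). The point at 97% of that stretch is not the path's end: its energy stands 3.2 kcal/mol above the minimum at the product end of the path. The step has a -0.5 kcal/mol reaction energy in electronic energy between the minima at the two ends of the path at B3LYP-D3(BJ)/def2-SVP in the gas phase.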